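In the reaction `C[Si](C)(C)C[C:3](=O)[O:1]/[CH:2]=[CH:6]\[CH:8]=[N:9]\C>>C[Si](C)(C)C[C:3](=O)[N:9](C)/[CH:8]=[CH:6]\[CH:2]=[O:1]`, the left side has C3 as a carbonyl carbon bearing a trimethylsilylmethyl group, its carbonyl oxygen and O1, and N9 as an imine nitrogen bearing a methyl group.

As drawn, from left to right, this step is a 1,5-shift of an acyl group from oxygen to nitrogen.

The reactant is an ester of trimethylsilylacetic acid whose single-bonded oxygen O1 is joined to the vinylic carbon C2. From C2 an unbranched chain runs on: C2 is double-bonded to C6, C6 is single-bonded to C8, and C8 is double-bonded to N9. Each of C2, C6 and C8 carries one hydrogen and no other substituent. As drawn, O1 and C8 stand cis across the double bond between C2 and C6, and the methyl group on N9 stands trans to C6 across the double bond between C8 and N9. The molecule has no ring, and three carbons, C2, C6 and C8, lie between O1 and N9.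

One bond forms and one breaks at the acyl carbon: N9-C3 forms and O1-C3 breaks. Along the chain, C8-C6 rises to a double bond, C2-O1 rises to a double bond, N9-C8 drops to a single bond and C6-C2 drops to a single bond. The product is an amide in which C3 bears N9 in place of O1, and N9 now bears the methyl group, the acyl group and C8. O1 is now the aldehyde oxygen on C2, and N9 and C2 stand cis across the new double bond between C8 and C6.

Counted from the reactant at its lowest located minimum: electronic energies, gas phase, geometries from B3LYP-D3(BJ)/def2-SVP throughout.

From B3LYP-D3(BJ)/def2-SVP to B3LYP-D3(BJ)/def2-TZVP this step's barrier goes from 13.7 kcal/mol to 16.6 kcal/mol: by +2.9 kcal/mol.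

Eight of ten of the 64 steps of its class computed alike show a move between +0.7 kcal/mol and +2.5 kcal/mol, with a median of +1.7 kcal/mol: this step lies over the upper end of that span.

A next step of this class computed alike: its barrier at B3LYP-D3(BJ)/def2-SVP plus the class's median, give or take 1.0 kcal/mol, is what to expect at B3LYP-D3(BJ)/def2-TZVP: it held in eight of ten or more of these steps.

Held against this step: the sum, 15.4 kcal/mol, lies 1.2 kcal/mol from the barrier at B3LYP-D3(BJ)/def2-TZVP, 16.6 kcal/mol: outside the allowance.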